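The bonds that have to be made and broken carry their atom labels in the drawn reaction: `O=[c:5]1[o:2][n:8][c:4](-[c:9]2ccc(-c3ccccc3Cl)cc2)[o:6]1>>O=[C:5]=[O:2].Clc1ccccc1-c1cc[c:9]([N:8]=[C:4]=[O:6])cc1`. The step drawn here, read from left to right, is a loss of carbon dioxide from a dioxazolone to an isocyanate (the Lossen type). One bond forms, C9-N8, and three break: C9-C4, N8-O2 and C5-O6. The starting material, `O=[c:5]1[o:2][n:8][c:4](-[c:9]2ccc(-c3ccccc3Cl)cc2)[o:6]1`, is a neutral molecule with one five-membered ring built from C5, O2, N8, C4 and O6. Going round that ring, C5 is a carbonyl carbon, with an oxygen outside the ring on a double bond, and it is tied to both ring oxygens, O2 and O6. O2 carries N8, N8 carries C4, and C4 closes the ring through O6. C4 is the one ring atom with a carbon substituent: C9, a carbon of a benzene ring. That benzene ring bears a second benzene ring para to C9, and the second ring has a chlorine on the carbon next to the link between the two rings. No atom of the second ring stands in the list of changing bonds, and the five ring atoms carry no hydrogen. On the right, the five-membered ring is gone. C5 leaves with O2 and its outer oxygen as carbon dioxide, `O=[C:5]=[O:2]`, and O2-C5 rises to a double bond. The other product is `[O:6]=[C:4]=[N:8][c:9]1ccc(-c2ccccc2Cl)cc1`: C4-O6 rises to a double bond, N8 now bears C9, and C4 holds N8 and O6 alone. Counted from the reactant at its lowest located minimum: electronic energies, gas phase, geometries from B3LYP-D3(BJ)/def2-SVP throughout. -0.3 kcal/mol: by so much this step's barrier moves from B3LYP/def2-SVP, 42.5 kcal/mol, to B3LYP-D3(BJ)/def2-SVP, 42.2 kcal/mol. The 132 steps of its class computed alike show -0.3 kcal/mol in the median for that change, eight of ten between -0.5 kcal/mol and -0.1 kcal/mol: this step lies inside that span. Add the class's median to a barrier at B3LYP/def2-SVP: in eight of ten or more of these steps the sum lay within 0.2 kcal/mol of the barrier at B3LYP-D3(BJ)/def2-SVP; on a next step of the class allow for as much. For this step the sum is 42.2 kcal/mol and the barrier at B3LYP-D3(BJ)/def2-SVP 42.2 kcal/mol: 0.0 kcal/mol apart, within the allowance.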